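For the step `CC(=O)/[CH:4]=[N+:5](\C)[CH2-:9].NC(=O)[CH:1]=[CH2:3]>>CC(=O)[C@H:4]1[N:5](C)[CH2:9][C@H:1](C(N)=O)[CH2:3]1`, what is the barrier in each of two kinds of calculation on one set of geometries, does this step go with its class, and what allowance belongs to a next step of that class?

C4 of the ylide bears an acetyl group and one hydrogen; its neighbour N5 bears a methyl group and a formal positive charge; C9, at the other end of the ylide, is a methylene carbon with a formal negative charge. On the alkene, C1 bears a primary amide group and one hydrogen, and C3 is an unsubstituted methylene end. As drawn, from left to right, this step is a 1,3-dipolar cycloaddition of an azomethine ylide to an alkene.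

The ylide is a chain of three atoms, C4, N5 and C9, drawn with a double bond between C4 and N5. The alkene is acrylamide, with the amide carbonyl carbon attached directly to C1. Two bonds form in this step, each joining an end of the ylide to an end of the alkene. C4-C3 forms between the acetyl-bearing carbon and the methylene end of the alkene. C9-C1 forms between the methylene carbon of the ylide and the amide-bearing carbon. C3-C1 and C4-N5 each drop to a single bond. The saddle point of the calculation has the exo shape.

The product is a pyrrolidine, a saturated five-membered ring of one nitrogen and four carbons, and it carries no formal charges. N5 is now an amine nitrogen bearing the methyl group, C4 and C1 are stereocentres bearing the acetyl and amide groups, and C3 and C9 are ring methylene carbons.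

Barriers from the complex of the two partners, in electronic energy, in the gas phase, on geometries optimised at B3LYP-D3(BJ)/def2-SVP. Counted from the separated molecules this step's barrier at B3LYP/def2-SVP is 3.0 kcal/mol: the two first bind to a complex 1.5 kcal/mol below them, and it is from that complex that the climb to the saddle point starts; so the barriers here count from it. Keep basis-set superposition in mind: with a double-zeta basis, partners that sit close use each other's basis functions, so the complex and the saddle point both come out a few kcal/mol too low relative to the separated molecules. The barrier of this step: 4.5 kcal/mol at B3LYP/def2-SVP; 2.8 kcal/mol at B3LYP-D3(BJ)/def2-SVP; the move, -1.7 kcal/mol. The 308 steps of its class computed alike show -2.1 kcal/mol in the median for that change, eight of ten between -3.2 kcal/mol and -1.3 kcal/mol: this step lies inside that span. A next step of this class computed alike: its barrier at B3LYP/def2-SVP plus the class's median, give or take 1.1 kcal/mol, is what to expect at B3LYP-D3(BJ)/def2-SVP: it held in eight of ten or more of these steps. For this step the sum is 2.4 kcal/mol and the barrier at B3LYP-D3(BJ)/def2-SVP 2.8 kcal/mol: 0.4 kcal/mol apart, within the allowance; without the median added the miss is 1.7 kcal/mol; this step is one of the 308 steps counted.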